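The drawn reaction is `COc1cccc[n:8]1.Fc1ccc([CH2:2][Cl:6])cc1>>COc1cccc[n+:8]1[CH2:2]c1ccc(F)cc1.[Cl-:6]`. On the left, N8 is the ring nitrogen of `COc1cccc[n:8]1`, and the ring carbon next to it carries a methoxy group. C2 of `Fc1ccc([CH2:2][Cl:6])cc1` is a methylene carbon that holds Cl6 and is bonded to a benzene ring, and a fluorine stands on the ring carbon opposite that attachment. Both molecules are neutral as drawn. On the right, N8 carries a formal positive charge and Cl6 appears as chloride. N8-C2 forms and C2-Cl6 breaks. As drawn, from left to right, this step is a Menshutkin-type alkylation of an azine at nitrogen by an alkyl halide.

From these structures alone, the forecaster reasoned that the oxygen beside N8 would leave the nitrogen a slightly poorer nucleophile than that of the unsubstituted ring, and that this would add a little to the barrier. The benzylic position of C2 should help, since the positive charge developing there should spread into the aryl ring. The forecaster judged the effect of the fluorine to be small and slightly unfavourable. It judged chloride a moderate leaving group that should hold the barrier up. For the overall change, the forecaster reasoned that polar surroundings would stabilise the new ions, and it expected the products to lie below the separated reactants.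

How high is the climb, and where does the step end? What follows is electronic energy at ωB97M-V/def2-TZVP on geometries from B3LYP-D3(BJ)/ma-def2-SVP (with p functions on hydrogen) in a conductor-like polarizable continuum model of acetonitrile wherever nothing else is named, with each barrier counted from the separated molecules; the geometries were optimised in that medium too. The calculation gives a barrier of 17.9 kcal/mol in electronic energy above the separated molecules at ωB97M-V/def2-TZVP//B3LYP-D3(BJ)/ma-def2-SVP (with p functions on hydrogen) in a conductor-like polarizable continuum model of acetonitrile. The blind forecast of 23.0 kcal/mol for the barrier in electronic energy above the separated molecules at ωB97M-V/def2-TZVP//B3LYP-D3(BJ)/ma-def2-SVP (with p functions on hydrogen) in a conductor-like polarizable continuum model of acetonitrile came out 5.1 kcal/mol too high.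

That count starts from the separated molecules. Two partners offer a second starting point, the complex that they form. Counted from the complex of the two partners the barrier in electronic energy at B3LYP-D3(BJ)/ma-def2-SVP (with p functions on hydrogen) in a conductor-like polarizable continuum model of acetonitrile is 6.5 kcal/mol higher than counted from the separated molecules. Keep basis-set superposition in mind: with a double-zeta basis, partners that sit close use each other's basis functions, so the complex and the saddle point both come out a few kcal/mol too low relative to the separated molecules. The saddle point has a barrier of 22.6 kcal/mol in electronic energy above the complex of the two partners at ωB97M-V/def2-TZVP//B3LYP-D3(BJ)/ma-def2-SVP (with p functions on hydrogen) in a conductor-like polarizable continuum model of acetonitrile.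

The next variable is the method of the energy evaluation. The barrier in electronic energy above the separated molecules in a conductor-like polarizable continuum model of acetonitrile, always with the saddle point and the minima on both sides as optimised at B3LYP-D3(BJ)/ma-def2-SVP (with p functions on hydrogen), comes to 8.2 kcal/mol at B3LYP-D3(BJ)/ma-def2-SVP (with p functions on hydrogen), 11.5 kcal/mol at B3LYP-D3(BJ)/def2-TZVP, 19.9 kcal/mol at M06-2X/def2-TZVP, 15.9 kcal/mol at PBE0-D3(BJ)/def2-TZVP and 17.9 kcal/mol at ωB97M-V/def2-TZVP.

The last question is where the step leads. The path closes with a reaction energy in electronic energy between the minima at the two ends of the path at ωB97M-V/def2-TZVP//B3LYP-D3(BJ)/ma-def2-SVP (with p functions on hydrogen) in a conductor-like polarizable continuum model of acetonitrile that comes to -10.8 kcal/mol. The same two minima have a reaction energy in electronic energy between the minima at the two ends of the path at B3LYP-D3(BJ)/ma-def2-SVP (with p functions on hydrogen) in a conductor-like polarizable continuum model of acetonitrile that comes to -17.3 kcal/mol. The step also has a reaction energy in electronic energy between the separate, relaxed molecules of the two sides at ωB97M-V/def2-TZVP//B3LYP-D3(BJ)/ma-def2-SVP (with p functions on hydrogen) in a conductor-like polarizable continuum model of acetonitrile that comes to -8.5 kcal/mol. The blind forecast of -5.0 kcal/mol for the reaction energy in electronic energy between the separate, relaxed molecules of the two sides at ωB97M-V/def2-TZVP//B3LYP-D3(BJ)/ma-def2-SVP (with p functions on hydrogen) in a conductor-like polarizable continuum model of acetonitrile came out 3.5 kcal/mol too high.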